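Right, I read the drawing before anything else: `CC[n:6]1[n:4][c:8](C(F)F)[o:5][c:3]1=O>>CC[N-:6][N+:4]#[C:8]C(F)F.O=[C:3]=[O:5]`. An ethyl group sits on N6. A difluoromethyl group sits on C8. C3 carries the carbonyl oxygen. O5 stands between C3 and C8, and N4 stands between N6 and C8. The ring has five atoms. On the right, N6 bears a formal negative charge and N4 a formal positive charge. C8-N4 is drawn as a triple bond there. Two bonds break: C8-O5 and N6-C3.

As drawn, from left to right, this step is a loss of carbon dioxide from a 1,3,4-oxadiazol-2(3H)-one to a nitrile imine.

I take the forecaster's reasoning next. The forecaster reasoned that N6-C3 would be an amide-type bond. It thought the nitrogen lone pair would strengthen that bond. It judged C8-O5 to be an ether-type bond. The forecaster argued that the difluoromethyl group on C8 would favour early loosening of C8-O5. It expected C8-O5 to stretch first and N6-C3 to follow within the same event. It expected a single transition state with no intermediate. It reasoned that the transition state should sit around the middle of the path. The forecaster thought the step would need strong heating, and it guessed a figure for the barrier.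

Now I need my conventions. Unless something else is named, barriers are counted from the minimum at the reactant end of the path and given in electronic energy, in the gas phase, at B3LYP-D3(BJ)/def2-SVP. The charges are IAO charges and the bond orders are of Wiberg's kind, in the IAO basis.

I start the walk with C8-O5 and N6-C3. The point at 1% of the stretch of the path in which the bonds change has an electronic energy at B3LYP-D3(BJ)/def2-SVP in the gas phase of 12.5 kcal/mol above the minimum at the reactant end of the path, with 1.47 Å for C8-O5 (bond order 0.99), 1.39 Å for N6-C3 (1.10).

Where does the transition state lie? The transition state is reached at 53% of the stretch of the path in which the bonds change. The blind forecast that the transition state would be central does not hold: early or late is judged here by the bond orders: on average the two breaking bonds have come 69% of their way at the transition state (early under 40%, late over 60%), which makes it late; the place on the way, in per cent of the stretch, is a second measure.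

How high is that saddle? The calculation gives a 64.6 kcal/mol barrier at ωB97M-V/def2-TZVP//B3LYP-D3(BJ)/def2-SVP in the gas phase, in electronic energy, above the minimum at the reactant end of the path. Beside it stands a 57.8 kcal/mol barrier at B3LYP-D3(BJ)/def2-SVP in the gas phase, in electronic energy, above the minimum at the reactant end of the path. On the height, the blind forecast of 38.0 kcal/mol for the barrier in electronic energy above the minimum at the reactant end of the path at B3LYP-D3(BJ)/def2-SVP in the gas phase turned out 19.8 kcal/mol too low.

Do C8-O5 and N6-C3 change together or one after the other? The blind forecast that C8-O5 would change before N6-C3 along the path holds: along the path N6-C3 lags behind C8-O5. I want that in numbers. C8-O5 has made half of its change by 30% of the stretch of the path in which the bonds change, and N6-C3 has made half of its change by 52% of that stretch. I note the state of play at the saddle too: C8-O5 is further along than N6-C3 at the transition state.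

Next I ask how many stages there are. The blind forecast that the path would run in one stage holds: the path runs in one stage.

I go back to the same two bonds, C8-O5 and N6-C3, at the far side of the stretch. The point at 98% of the stretch of the path in which the bonds change has an electronic energy at B3LYP-D3(BJ)/def2-SVP in the gas phase of 48.1 kcal/mol above the minimum at the reactant end of the path, with 2.85 Å for C8-O5 (bond order 0.01), 2.25 Å for N6-C3 (0.12).

From the point at 98% of that stretch the energy has 9.1 kcal/mol yet to fall to the minimum at the product end of the path. I end with a reaction energy of 39.0 kcal/mol at B3LYP-D3(BJ)/def2-SVP in the gas phase, in electronic energy, between the minima at the two ends of the path.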